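Let us put the reaction on the board, labels and all: `CC(OC(=O)c1ccc(/N=C(/Nc2ccc(/N=C(/S)N[c:6]3cc(O)c(C(OC(C)C)=O)[cH:9][cH:3]3)cc2)S)cc1O)C.[CH3:8]>>c1(cc(ccc1C(OC(C)C)=O)/N=C(/Nc1ccc(cc1)/N=C(\N[C:6]1C=C(O)C(C(OC(C)C)=O)=[CH:9][C@H:3]1[CH3:8])S)S)O`.

The forecaster's first thought on seeing these structures was that the ring should give up its aromatic stabilisation, and that this loss should create the barrier. The forecaster reasoned that the new carbon-carbon bond would repay that cost. The forecaster judged that the transition state would be early.

The change drawn is an attack of a small carbon radical at a ring carbon of a six-membered aromatic ring.

We read the drawing together. C8 is the carbon of the methyl radical. In the substrate C3 carries one hydrogen and sits in the ring between C6 and C9. C6 bears a nitrogen, and C9 stands next to the ring carbon with the ester group. In the product C3 carries the methyl group, and the radical centre is drawn at C6. C3-C8 forms. C6-C3 drops to a single bond, and C3-C9 drops to a single bond.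

Back to the forecaster, who looked at the adduct next. The forecaster expected the unpaired electron to spread over C6, C9 and the hydroxyl-bearing para carbon. The nitrogen at C6 and the hydroxyl group should stabilise that spin directly. The ester group should add a small conjugative effect. That stabilised adduct should lower the barrier a little compared with plain benzene. The forecaster argued that dispersion attraction to the large substrate would lower the energy of the transition state too.

The forming bond was the other question. The forecaster pictured it as long, well beyond a normal single bond. The forecaster inferred that the stabilised adduct would push the transition state marginally earlier.

Now we turn to the calculation. The scale is gas-phase electronic energy, from the separated molecules. Energies and structures were obtained with OrbMol v2 (a neural network potential).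

The climb comes out as a 7.8 kcal/mol barrier. The blind guess of 6.5 kcal/mol for the barrier lies 1.3 kcal/mol under the calculated value. The balance of the whole step is a -17.0 kcal/mol reaction energy between the isolated, relaxed molecules of the two sides. The path was followed from one initial conformer.

We set the pictures side by side, beginning with the ring. The reactant has C6-C3 of length 1.40 Å at the path's reactant end and C3-C9 at 1.37 Å in the path's first minimum. The product has a C6-C3 separation of 1.50 Å at the path's product end and C3-C9 at 1.49 Å at the path's product end, along with a C3-C8 separation of 1.55 Å at the end of the path. The remaining picture is the saddle point. Its ring carries C6-C3 at 1.42 Å at the saddle point and C3-C9 at 1.40 Å in the transition state. For the forming bond we have C3-C8 measuring 2.19 Å at the transition state. The guess of 2.29 Å for C3-C8 is 0.10 Å longer than the calculated value. The potential approximates ωB97M-V with def2-TZVPD. The energy of the separated reactants was raised by four tenths of a kcal/mol, to agree with DFT on steps of this kind.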